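`COC[C@@H:7]1[CH:9]=[CH:5][CH2:6][O:2][S@:3]1=O>>COC/[CH:7]=[CH:9]/[CH:5]=[CH2:6].O=[S:3]=[O:2]`

`O=[S@:3]1[O:2][CH2:6][CH:5]=[CH:9][C@@H:7]1c1ccco1>>O=[S:3]=[O:2].c1coc(/[CH:7]=[CH:9]/[CH:5]=[CH2:6])c1`

Taken from left to right as drawn, each of the two reactions is a retro-hetero-Diels-Alder loss of sulfur dioxide from a sultine to a diene.

The single change between the two reactions is the group on C7: the methoxymethyl member carries a methoxymethyl group at that carbon, the 2-furyl member a 2-furyl group. On the left-hand side of each reaction stands one molecule, a six-membered ring of C7, C9, C5, C6, O2 and S3, with a double bond between C9 and C5 and a second oxygen double-bonded to S3. On the right-hand side stand two molecules: sulfur dioxide, which holds S3 and O2, and an open-chain diene of C7, C9, C5 and C6, with a methylene end at C6. In both members two bonds break, C7-S3 and C6-O2. C7-C9 rises to a double bond, C5-C6 rises to a double bond and O2-S3 rises to a double bond; C9-C5 drops to a single bond. No pair of atoms unbonded on the left-hand side is bonded on the right-hand side. The varied group sits directly on C7, an atom whose bonds change: on the left-hand side C7 links it to S3 and C9, and on the right-hand side it stands at the end of the diene, on the C7-C9 double bond. The methoxymethyl group is attached through its methylene carbon, the 2-furyl group through a ring carbon next to the furan oxygen.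

For both members the reaction energy is taken between the separate, relaxed molecules of the two sides, right-hand side less left-hand side; at neither level is a structure relaxed again: reactants and products stand as optimised at B3LYP-D3(BJ)/def2-SVP; only the level changes; the reaction energies stay electronic and in the gas phase; which member has the lower, that is the more negative, reaction energy is said only for differences above 1.0 kcal/mol. At B3LYP-D3(BJ)/def2-SVP the reaction energy of the methoxymethyl member is 15.2 kcal/mol and that of the 2-furyl member 8.5 kcal/mol, so that the 2-furyl member lies 6.7 kcal/mol lower. At B3LYP-D3(BJ)/def2-TZVP the methoxymethyl member shows a reaction energy of 3.9 kcal/mol, the 2-furyl member one of -2.3 kcal/mol, so that the 2-furyl member lies 6.2 kcal/mol lower. Run the 2-furyl member's reaction forwards and the methoxymethyl member's backwards, on paper: the energy of that exchange is the 2-furyl member's reaction energy less the methoxymethyl member's. From B3LYP-D3(BJ)/def2-SVP to B3LYP-D3(BJ)/def2-TZVP, -11.3 kcal/mol is the shift of the methoxymethyl member's reaction energy and -10.8 kcal/mol that of the 2-furyl member's; the difference was -6.7 kcal/mol and becomes -6.2 kcal/mol: a change of 0.5 kcal/mol. For 306 counted pairs from 266 reactions of the class, by size, reaction energies shift by 10.7 kcal/mol in the median and differences change by 0.3 kcal/mol; eight in ten differences change by no more than 0.9 kcal/mol; of 159 pairs with a lower member at B3LYP-D3(BJ)/def2-SVP, that member is still the lower at B3LYP-D3(BJ)/def2-TZVP in 130, the other one in none, and the call is too close in 29; the pairs counted for the class include this pair. Given a further pair from this class, the difference at B3LYP-D3(BJ)/def2-SVP serves as the estimate at B3LYP-D3(BJ)/def2-TZVP, to within 0.9 kcal/mol eight times out of ten; the ranking is kept in 130 of 159 ranked pairs; for a single reaction energy the median shift is 10.7 kcal/mol: at least twice a difference's 0.3 kcal/mol; the counts compare one setting with the other and give no verdict on either level. For this pair the rule is off by 0.5 kcal/mol, a miss within the 0.9 kcal/mol that covers eight pairs in ten; at B3LYP-D3(BJ)/def2-SVP as at B3LYP-D3(BJ)/def2-TZVP, the lower reaction energy belongs to the 2-furyl member.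

How often such an estimate holds was counted on some computed cases of the class; for further cases it may hold less often.

On the same geometries ωB97M-V/def2-TZVP gives reaction energies of +8.7 kcal/mol for the methoxymethyl member and +4.2 kcal/mol for the 2-furyl member. Whether the step for the 2-furyl member is uphill or downhill therefore depends on the level.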